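`[H]/N=[CH:9]\[C:6](=C)/[N:1]=[C:7](\C)O`

Question: how does the shift of the iminomethyl carbon C9 from C6 to N1 in `[H]/N=[CH:9]\[C:6](=C)/[N:1]=[C:7](\C)O` run along its path, where does its transition state lie, and how high is its barrier?

Start with the structure as drawn. C6 carries three things: a terminal methylene group through a double bond, the carbon C9 of an imine bearing an N-H bond, and the nitrogen N1. N1 is doubly bonded to C7, and C7 holds a methyl group and a hydroxyl group. The reactant has no formal charges. In the product `[H]/N=[CH:9]\[N+:1]([C-:6]=C)=[C:7](\C)O` the carbon C9 sits on N1, which now has a formal positive charge, while C6 keeps its methylene group and has a formal negative charge. Two bonds must change: C9-N1 forms and C6-C9 breaks. C6 and N1 stay bonded throughout, so the three reacting atoms make up a ring of three atoms at the transition state.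

From these structures the forecaster reasoned that C9 would bridge the two neighbouring atoms while partly bonded to both. It therefore expected the two bonds to change in a single motion, with neither of them leading, and the path to run in one stage through one transition state. The forecaster argued that a charge-separated product without a surrounding medium should lie well above the neutral reactant. A step of that kind would, in the forecaster's view, have a late transition state. The forecaster thought that the bridged ring and the high endpoint should together make the barrier large, and it committed to a value on that basis.

Now the conventions for following the path: the level is B3LYP-D3(BJ)/def2-SVP in the gas phase and the energies are given in electronic energy, unless something else is named; a barrier is counted from the minimum at the reactant end of the path. Further, bond orders are Wiberg bond orders in the IAO basis and charges are IAO charges.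

Look at the distance from C9 to N1 and at the bond from C6 to C9 at a point near the reactant end: 25% into the stretch of the path in which the bonds change, the electronic energy at B3LYP-D3(BJ)/def2-SVP in the gas phase stands at 46.2 kcal/mol above the minimum at the reactant end of the path; C9-N1 is 2.03 Å long (bond order 0.11), C6-C9 is 1.58 Å long (0.92).

Where does the top of the path lie? The calculation places it as follows: the transition state lies at 60% of the stretch of the path in which the bonds change. On its position: the blind forecast that the transition state would be late holds: judged by how far the bond changes have come, the transition state is late.

The height of that top is what the calculation gives as a barrier of 82.3 kcal/mol in electronic energy above the minimum at the reactant end of the path at B3LYP-D3(BJ)/def2-SVP in the gas phase. On the same geometries the calculation gives a barrier of 86.2 kcal/mol in electronic energy above the minimum at the reactant end of the path at ωB97M-V/def2-TZVP//B3LYP-D3(BJ)/def2-SVP in the gas phase. On the height: the blind forecast of 56.0 kcal/mol for the barrier in electronic energy above the minimum at the reactant end of the path at B3LYP-D3(BJ)/def2-SVP in the gas phase came out 26.3 kcal/mol too low.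

Next, the progress of each bond taken alone. For the new bond, C9-N1 is half changed at 51% of the stretch of the path in which the bonds change. For the old bond, C6-C9 is half changed at 58% of that stretch. On the sequence: the blind forecast that the two bonds would change together along the path is one that the numbers lean against: they put the forming C9-N1 bond ahead, though not by enough on every measure for a firm call.

On the shape of the path: the forecast that the path would run in one stage holds: the path has a single stage.

What remains is to look at the same two distances, and at the energy, at the product end of the stretch: 100% into the stretch of the path in which the bonds change, the electronic energy at B3LYP-D3(BJ)/def2-SVP in the gas phase stands at 67.6 kcal/mol above the minimum at the reactant end of the path; C9-N1 is 1.47 Å long (bond order 0.90), C6-C9 is 2.32 Å long (0.04).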